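Look at the board with me, and start with what sits on the reacting atoms. Here is the reaction as drawn: `O=[CH2:7].C=[C:6]=[N:8]C(N)=O>>C=[C:6]([NH:8]C(N)=O)[CH:7]=O`. In the smaller partner, `[CH2:7]=O`, C7 carries a doubly bonded oxygen and two hydrogens, and one of those hydrogens is H7. In the other partner, `C=[C:6]=[N:8]C(N)=O`, C6 stands in the middle of a chain of two double bonds, with a methylene end on one side and N8 on the other. N8 in turn carries a carbonyl group, and that carbonyl carbon bears an amino group.

Now read the product side for yourself. C6 keeps its methylene end and now holds C7, and C7 keeps its oxygen and one hydrogen. N8 holds the former H7 and the same carbonyl group. So you can list the changes: two bonds form, C6-C7 and N8-H7, and one breaks, C7-H7. N8-C6 drops to a single bond. H7 moves from C7 to N8, and the reacting atoms form a ring of four atoms at the transition state. Keep the carbonyl group and the methylene end in view as well: neither of them carries a bond on your list of changes.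

You need two conventions for the walk along the path. What follows is electronic energy at B3LYP-D3(BJ)/def2-SVP in the gas phase wherever nothing else is named, with each barrier counted from the complex of the two partners. Bond orders are Wiberg bond orders in the IAO basis.

Now keep your eye on C6-C7, N8-H7 and C7-H7. At 24% of the stretch of the path in which the bonds change the electronic energy at B3LYP-D3(BJ)/def2-SVP in the gas phase is 45.8 kcal/mol above the complex of the two partners, with C6-C7 at 1.87 Å (bond order 0.32), N8-H7 at 2.04 Å (0.01), C7-H7 at 1.11 Å (0.89).

Where does the transition state lie? The transition state lies at 60% of the stretch of the path in which the bonds change, and judged by how far the bond changes have come, the transition state is early.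

What do the three bonds look like there? At 60% of the stretch of the path in which the bonds change the electronic energy at B3LYP-D3(BJ)/def2-SVP in the gas phase is 68.8 kcal/mol above the complex of the two partners, with C6-C7 at 1.61 Å (bond order 0.75), N8-H7 at 1.71 Å (0.18), C7-H7 at 1.22 Å (0.66).

How high is that saddle point? The calculation gives a barrier in electronic energy above the complex of the two partners at B3LYP-D3(BJ)/def2-SVP in the gas phase that comes to 68.8 kcal/mol. Right beside it stands a barrier in electronic energy above the complex of the two partners at ωB97M-V/def2-TZVP//B3LYP-D3(BJ)/def2-SVP in the gas phase that comes to 75.4 kcal/mol.

Do the bonds change together or one after the other? Along the path N8-H7 lags behind C6-C7, and along the path C7-H7 lags behind C6-C7. Along the path the bonds change in one stage.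

Stay with H7 and its two partners, C7 and N8, and look at C6-C7 once more. At 75% of the stretch of the path in which the bonds change the electronic energy at B3LYP-D3(BJ)/def2-SVP in the gas phase is 56.2 kcal/mol above the complex of the two partners, with C6-C7 at 1.55 Å (bond order 0.90), N8-H7 at 1.44 Å (0.51), C7-H7 at 1.39 Å (0.34). At 75% of that stretch the path is not yet at its end: the energy there lies 92.3 kcal/mol above the minimum at the product end of the path. For the whole step you have a -36.1 kcal/mol reaction energy in electronic energy between the minima at the two ends of the path at B3LYP-D3(BJ)/def2-SVP in the gas phase.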